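`C(C(C)C)Oc1ccccc1CNC(c1n(C)[c:6](c2C[C@@H]([C@H](Cc12)C)C)[Cl:8])=O.c1[c:7](cccc1)[O-:1]`

I begin with the atoms that react. In the substrate, C6 is a ring carbon that bears Cl8 and is bonded to the ring nitrogen, and that nitrogen carries a methyl group. On its other side C6 joins a ring-fusion carbon. The amide group sits on the other carbon bonded to that nitrogen. In the phenoxide, O1 sits on C7 and holds the negative charge. Here is the step as drawn: `C(C(C)C)Oc1ccccc1CNC(c1n(C)[c:6](c2C[C@@H]([C@H](Cc12)C)C)[Cl:8])=O.c1[c:7](cccc1)[O-:1]>>c12c(C(=O)NCc3c(cccc3)OCC(C)C)n([c:6]([O:1][c:7]3ccccc3)c2C[C@H](C)[C@@H](C)C1)C.[Cl-:8]`. The drawing shows an attack by an anionic nucleophile on an aromatic carbon that carries a halogen. I read two changes: C6-O1 forms and C6-Cl8 breaks.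

Three things are open. Which kind of energy do I quote? From which zero do I count? Where does the step land?

I need a convention now: gas-phase electronic energy is meant, measured from the separated molecules, if nothing else is said. The source of both energies and geometries is a neural network potential named OrbMol v2. The calculation gives a 3.6 kcal/mol barrier, in electronic energy, above the separate molecules for this saddle point. The path began from one initial conformer.

Now I change the kind of energy. In the treatment of low modes after Grimme, each vibration's entropy lies between that of a harmonic oscillator and that of a free rotor, the softer the vibration the closer to the rotor, while zero-point energy and enthalpy stay harmonic. In free energy the same saddle point comes out as an 18.0 kcal/mol barrier, in free energy (298 K and 1 atm, low modes treated after Grimme), above the separate molecules. Free energy in place of electronic energy raises the barrier measured from the separated molecules by 14.4 kcal/mol.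

Next I move the zero. With the other zero I get a 23.6 kcal/mol barrier, in electronic energy, above the complex of the two partners. Counting from the two partners' complex instead of the separated molecules adds 20.0 kcal/mol to the electronic barrier. In free energy the same zero brings a 23.4 kcal/mol barrier, in free energy, above the complex of both partners.

The step has a reaction energy of -10.4 kcal/mol, in electronic energy, between the path's two minima, the products lying together as one complex (a count from the complex of the reactants, not from the separate molecules). The potential imitates ωB97M-V with def2-TZVPD. The energy of the saddle point was lowered by three tenths of a kcal/mol, a correction fitted to DFT on similar steps.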